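One group is all that separates these two reactants: the phenoxy member `C[C:2]#[N+:9][CH-:6][C:8](Oc1ccccc1)=[C:10](C)[CH3:1]` has a phenoxy group on C8, and the trifluoromethyl member `C[C:2]#[N+:9][CH-:6][C:8](C(F)(F)F)=[C:10](C)[CH3:1]` has a trifluoromethyl group on that same atom. The step of the phenoxy member is drawn as `C[C:2]#[N+:9][CH-:6][C:8](Oc1ccccc1)=[C:10](C)[CH3:1]>>C/[CH:2]=[N:9]/[CH:6]=[C:8](/Oc1ccccc1)[C:10](C)=[CH2:1]`, and that of the trifluoromethyl member is drawn alike. H1-C1 breaks and H1-C2 forms.

Where exactly does the change sit? C8 is joined to C10, which carries C1, and to C6, which is joined to N9, and N9 is joined to C2. The varied group stands neither on C1 or C2 nor next to either. C8 does stand in the chain of redrawn bonds: C1-C10 rises to a double bond, C10-C8 drops to a single bond, C8-C6 rises to a double bond, and N9-C2 drops from a triple to a double bond.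

What has to be known? Does a group at that distance alter the barrier at all? If it does, has either bond to H1 shifted at the transition state? Does the end of the step differ? The drawing answers none of these.

The barrier is the thing to settle now, and its frame comes with it: unless something else is named, barriers are counted from the reactant at its lowest located minimum and given in electronic energy, in the gas phase, at ωB97M-V/def2-TZVP//B3LYP-D3(BJ)/def2-SVP. Within that frame, going from the phenoxy member to the trifluoromethyl member lowers the barrier in electronic energy above the reactant at its lowest located minimum at ωB97M-V/def2-TZVP//B3LYP-D3(BJ)/def2-SVP in the gas phase by 3.8 kcal/mol, from 15.9 kcal/mol to 12.1 kcal/mol.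

A barrier is one number; the saddle point behind it needs its own look, with its terms fixed: by bond order is meant the Wiberg bond order in the IAO basis, by charge the IAO charge, at B3LYP-D3(BJ)/def2-SVP. Begin with H1-C1, the bond on the C10 side of the chain, then take H1-C2. Is one of them further along in the phenoxy member? H1-C1 and H1-C2 are about equally far along at the transition state of the phenoxy member. Does the trifluoromethyl group on C8 alter that balance? At the transition state of the trifluoromethyl member, H1-C1 and H1-C2 are about equally far along. Where does each saddle point stand between reactant and product? The transition state is central in both members.

Do the shares of bond change or the charges on the reacting atoms separate the two members? The two members are about the same in the share of its change in bond order that H1-C2 has made, the share of its change in bond order that H1-C1 has made, the charge on H1, the charge on C1 and the charge on C2, all at the transition state.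

Now the end of the step, drawn as `C=C(C)/C(=C\N=C\C)Oc1ccccc1` for the phenoxy member and `C=C(C)/C(=C\N=C\C)C(F)(F)F` for the trifluoromethyl member. The reaction energy in electronic energy between the reactant and the product, each at its lowest located minimum at ωB97M-V/def2-TZVP//B3LYP-D3(BJ)/def2-SVP in the gas phase for the phenoxy member, -25.8 kcal/mol, is higher than that for the trifluoromethyl member, -27.3 kcal/mol.

A final question: how far does the effect on the barrier hang on the level of theory? The barrier in electronic energy above the reactant at its lowest located minimum at B3LYP-D3(BJ)/def2-SVP in the gas phase for the trifluoromethyl member, 9.0 kcal/mol, is lower than that for the phenoxy member, 13.4 kcal/mol.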